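`C/[N:3]=[C:8](C)/[CH:1]=[C:6](/C)[O:2][C:7](=O)c1ccncc1>>C[N:3](/[C:8](C)=[CH:1]\[C:6](C)=[O:2])[C:7](=O)c1ccncc1`

`C/[N:3]=[C:8](C)/[CH:1]=[C:6](/C)[O:2][C:7](=O)c1ccoc1>>C[N:3](/[C:8](C)=[CH:1]\[C:6](C)=[O:2])[C:7](=O)c1ccoc1`

The two reactions drawn here belong to one class: read from left to right, each is a 1,5-shift of an acyl group from oxygen to nitrogen.

The single change between the two structures is the ring on C7: the 4-pyridyl member carries a six-membered ring with one nitrogen, joined through the carbon across from that nitrogen, and the 3-furyl member carries a five-membered ring with one oxygen, joined through a carbon that is not next to that oxygen. Apart from that ring, the two reactants are drawn alike. Each is an ester with C7 as its carbonyl carbon. O2 links C7 to C6, which carries a methyl group and is double-bonded to C1. C1 bears one hydrogen and is joined to C8, which has a methyl group of its own and a double bond to N3. N3 carries a methyl group. An enol ester and an imine thus share one open chain.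

In both members, N3-C7 forms and O2-C7 breaks, so the acyl group passes from O2 to N3. Along the chain, C6-O2 rises to a double bond, C1-C6 drops to a single bond, C8-C1 rises to a double bond and N3-C8 drops to a single bond. The changed ring sits directly on C7, the atom that gains one bond and loses the other. Each product is an open-chain amide: N3 now holds C7, C8 and its methyl group, C8 is double-bonded to C1, and C6 is a methyl ketone carbon.

Each structure is the one optimised at B3LYP-D3(BJ)/def2-SVP, whatever the level of its energy; the barriers are given in electronic energy, in the gas phase; a gap is called only where it is larger than 1.0 kcal/mol; either member's barrier starts from the reactant at its lowest located minimum.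

At B3LYP-D3(BJ)/def2-SVP, the 4-pyridyl member has a barrier of 5.2 kcal/mol and the 3-furyl member one of 6.8 kcal/mol, a gap of 1.6 kcal/mol with the 4-pyridyl member as the lower.

The 4-pyridyl member comes to a barrier of 6.2 kcal/mol at ωB97M-V/def2-TZVP, the 3-furyl member to one of 8.1 kcal/mol: the 4-pyridyl member has the lower barrier, by 1.9 kcal/mol.

With the change of level the 4-pyridyl member's barrier moves by +1.0 kcal/mol and the 3-furyl member's by +1.3 kcal/mol; taken as the 3-furyl member's barrier less the 4-pyridyl member's, the gap is +1.6 kcal/mol at B3LYP-D3(BJ)/def2-SVP and +1.9 kcal/mol at ωB97M-V/def2-TZVP, a move of 0.3 kcal/mol.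

With 151 pairs of 137 reactions of this class counted, the same change of level moves a barrier by 2.8 kcal/mol in the median and a pair's gap by 0.5 kcal/mol, sizes without sign; eight of ten gaps move by 1.2 kcal/mol or less; of the 92 pairs with a called gap at B3LYP-D3(BJ)/def2-SVP the order is the same at ωB97M-V/def2-TZVP for 84, the other way round for none and too close to call for 8; the class's count takes in this pair too.

When a further pair of the class is taken up, the gap at ωB97M-V/def2-TZVP is usually found within 1.2 kcal/mol of the gap at B3LYP-D3(BJ)/def2-SVP; a single barrier is another matter: its median move, 2.8 kcal/mol, is at least twice the gap's, 0.5 kcal/mol; these numbers leave aside how near either level comes to the truth.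

This pair's own move of the gap, 0.3 kcal/mol, lies within the 1.2 kcal/mol that covers eight cases of ten; the pair's order holds: the 4-pyridyl member has the lower barrier at B3LYP-D3(BJ)/def2-SVP and at ωB97M-V/def2-TZVP.

How often such an estimate holds was counted on some computed cases of the class; for further cases it may hold less often.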